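I start with what is drawn. The diene partner is `C/[C:3](O)=[C:1](/N)[C:6](O)=[CH2:5]`. C3 carries a methyl group and a hydroxyl group. C1 carries the amino group and sits between C3 and C6. C6 carries a second hydroxyl group and is joined to C5, a methylene end. The other partner is `[H][H]`, two hydrogen atoms and nothing else.

Now the product, `C[CH:3](O)/[C:1](N)=[C:6](\O)[CH3:5]`. Ha ends up on C3 and Hb ends up on C5. So C3-Ha forms. C5-Hb forms. Ha-Hb breaks. Two double bonds are drawn at the start. C3-C1 drops to a single bond. C5-C6 drops to a single bond. C1-C6 rises to a double bond. I commit to that: hydrogen adds across the two ends of the carbon chain.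

At the saddle point the reacting atoms C3, C1, C6, C5, Hb and Ha form a ring of six atoms. The geometry was optimised at B3LYP-D3(BJ)/def2-SVP; every other level is a single point on those structures.

Before any energy, the convention: unless something else is named, an energy here is an electronic energy at B3LYP-D3(BJ)/def2-SVP in the gas phase, and a barrier is counted from the separated molecules.

What is open? How high is the barrier? What does going to another level do to it? What does the dispersion term contribute?

Shifts come before barriers. Within the level of the geometry itself, at B3LYP-D3(BJ)/def2-SVP, in electronic energy, the D3(BJ) dispersion term lowers the barrier, counted from the separated molecules, by 4.5 kcal/mol. Next I change the level: going from B3LYP-D3(BJ)/def2-SVP to ωB97M-V/def2-TZVP//B3LYP-D3(BJ)/def2-SVP, in electronic energy in the gas phase, raises the barrier, counted from the separated molecules, by 4.8 kcal/mol.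

Now the barriers themselves. The calculation finds that, with the saddle point and the minima on both sides kept as optimised at B3LYP-D3(BJ)/def2-SVP, the barrier in electronic energy above the separated molecules in the gas phase comes to 51.3 kcal/mol at B3LYP-D3(BJ)/def2-SVP, 55.7 kcal/mol at B3LYP/def2-SVP and 56.0 kcal/mol at ωB97M-V/def2-TZVP.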